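The reactant `C=C[C:8](=O)[C:4](C)([CH3:1])N` has a quaternary carbon, C4, at its centre. C4 bears an amino group, two methyl groups and the carbonyl carbon C8. C8 in turn carries its oxygen and a vinyl group. One of the methyl carbons is C1, and one of its hydrogens is H1. With labels the reaction reads `C=C[C:8](=O)[C:4](C)(N)[CH3:1]>>C[C:4](N)=[CH2:1].C=C[CH:8]=O`.

What has to happen can be read from the two sides. C1-H1 breaks and C4-C8 breaks. C8-H1 forms. C4-C1 rises to a double bond, so that the amino group ends up on an alkene carbon in `[CH2:1]=[C:4](C)N`, while C8 leaves with H1 as the aldehyde `C=C[CH:8]=O`. The reacting atoms C1, H1, C8 and C4 form a ring of four atoms at the transition state.

What would one expect from the structures alone? The forecaster reasoned that a hydrogen shift across so small a ring should cost a great deal of energy. It reasoned that the amino group on C4 would take up positive charge as the link to the carbonyl carbon stretches, and that the vinyl group would ease the negative character of the departing fragment. The forecaster concluded that this help should bring the barrier down from the value of an unassisted shift. It expected the carbon-carbon cleavage to run ahead of the making of the new bond to hydrogen, with the hydrogen sliding over afterwards. The forecaster pictured a path in two stages over one saddle point. It judged that the saddle point should lie in the middle of the path, since the cleavage would be advanced and the hydrogen only midway there.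

Two conventions are needed for the walk along the path. For the energies, the level is B3LYP-D3(BJ)/def2-SVP in the gas phase and the energies are given in electronic energy, unless something else is named; a barrier is counted from the minimum at the reactant end of the path. For the bonds, by bond order is meant the Wiberg bond order in the IAO basis.

Where do the four atoms stand at the reactant end of the stretch? The things to look at are the distance from H1 to C8 across the ring and the two bonds that will go: at 1% of the stretch of the path in which the bonds change the electronic energy at B3LYP-D3(BJ)/def2-SVP in the gas phase is 27.5 kcal/mol above the minimum at the reactant end of the path, with C8-H1 at 1.92 Å (bond order 0.04), C1-H1 at 1.12 Å (0.92), C4-C8 at 1.62 Å (0.85).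

How high is the top? The calculation finds a barrier in electronic energy above the minimum at the reactant end of the path at B3LYP-D3(BJ)/def2-SVP in the gas phase that comes to 77.7 kcal/mol. A second functional on the same geometry yields a barrier in electronic energy above the minimum at the reactant end of the path at ωB97M-V/def2-TZVP//B3LYP-D3(BJ)/def2-SVP in the gas phase that comes to 80.2 kcal/mol. On the height, the blind forecast of 58.0 kcal/mol for the barrier in electronic energy above the minimum at the reactant end of the path at B3LYP-D3(BJ)/def2-SVP in the gas phase lies 19.7 kcal/mol under the calculated value.

Where along the stretch does this top lie? The transition state comes at 52% of the stretch of the path in which the bonds change. The blind forecast that the transition state would be central holds: judged by how far the bond changes have come, the transition state is central.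

Do the bonds go one after the other? Each bond has its own midpoint: C1-H1 is half changed at 47% of the stretch of the path in which the bonds change, C8-H1 is half changed at 50% of that stretch, and C4-C8 is half changed at 54% of that stretch. At the top itself, C1-H1 is further along than C4-C8 at the transition state. The guess that the carbon-carbon cleavage would be further advanced there than the hydrogen's move away from C1 does not hold. Now the sequence of cleavage and hydrogen arrival: the blind forecast that C4-C8 would change before C8-H1 along the path stays open: the calculation does not settle it.

How many stages does the path have? The forecast that the path would run in two stages does not hold: the path has a single stage.

What remains is the product end, where the question is how far the two fragments have separated and where H1 now sits: at 100% of the stretch of the path in which the bonds change the electronic energy at B3LYP-D3(BJ)/def2-SVP in the gas phase is 39.7 kcal/mol above the minimum at the reactant end of the path, with C8-H1 at 1.11 Å (bond order 0.87), C1-H1 at 2.07 Å (0.01), C4-C8 at 2.28 Å (0.11).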